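Start with what sits on the reacting atoms in `CC[CH:1]=[N+:8]=[N-:5].C/[CH:9]=[CH:6]\C=O>>CC[C@@H:1]1[N:8]=[N:5][C@H:6](C=O)[C@@H:9]1C`. You can read it straight off the drawing. C1 carries an ethyl group and one hydrogen, and it is joined to N8, which is joined to the end nitrogen N5. In the other molecule, C9 carries a methyl group and C6 carries the aldehyde group, and those two groups are cis across the double bond.

As drawn, from left to right, this step is a 1,3-dipolar cycloaddition of a diazo compound to an alkene.

Which bonds have to change? Two bonds form, C1-C9 and N5-C6. C1-N8 drops to a single bond, and C9-C6 drops to a single bond as well. The product is a ring of five atoms with a double bond between N8 and N5. The saddle point is s-cis: the oxygen of the aldehyde group lies on the same side of its bond to C6 as the double bond C9-C6.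

What would you expect from the structures alone? The forecaster reasoned that the aldehyde group should lower the empty orbital of the alkene and shrink the gap to the filled orbital of the diazo compound. It expected an easier addition than to a plain alkene. The methyl group on C9 and the ethyl group on C1 should work against this as the two carbons approach. The forecaster reasoned that the new sigma bonds should outweigh the lost carbon-carbon pi bond and part of the dipole, and it expected a reaction that runs downhill.

So how high is the barrier? You need one convention for the numbers: unless something else is named, an energy here is an electronic energy at ωB97M-V/def2-TZVP on geometries from B3LYP-D3(BJ)/def2-SVP in the gas phase and a barrier is counted from the separated molecules. On that footing the calculation finds a barrier that comes to 8.8 kcal/mol above the separated molecules, in electronic energy at ωB97M-V/def2-TZVP//B3LYP-D3(BJ)/def2-SVP in the gas phase. The blind forecast of 12.0 kcal/mol for the barrier in electronic energy above the separated molecules at ωB97M-V/def2-TZVP//B3LYP-D3(BJ)/def2-SVP in the gas phase was 3.2 kcal/mol too high.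

Does the number stay put when you change the method? On the geometries optimised at B3LYP-D3(BJ)/def2-SVP, the saddle point's and those of the minima on both sides, the barrier in electronic energy above the separated molecules in the gas phase comes to 5.2 kcal/mol at B3LYP-D3(BJ)/def2-SVP, 12.6 kcal/mol at B3LYP/6-31G(d), 9.4 kcal/mol at M06-2X/def2-TZVP, 4.6 kcal/mol at PBE0-D3(BJ)/def2-SVP and 8.8 kcal/mol at ωB97M-V/def2-TZVP. Now measure each against the level of the geometries. Going from B3LYP-D3(BJ)/def2-SVP to B3LYP/6-31G(d)//B3LYP-D3(BJ)/def2-SVP, in electronic energy in the gas phase, raises the barrier, counted from the separated molecules, by 7.4 kcal/mol. Next in line, going from B3LYP-D3(BJ)/def2-SVP to M06-2X/def2-TZVP//B3LYP-D3(BJ)/def2-SVP, in electronic energy in the gas phase, raises the barrier, counted from the separated molecules, by 4.2 kcal/mol. And the third comparison: going from B3LYP-D3(BJ)/def2-SVP to PBE0-D3(BJ)/def2-SVP//B3LYP-D3(BJ)/def2-SVP, in electronic energy in the gas phase, moves the barrier, counted from the separated molecules, by 0.6 kcal/mol: the two values count as about the same.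

What happens if you put a solvent around the molecules? Take the first solvent, with its two models. At B3LYP-D3(BJ)/def2-SVP, in electronic energy, a conductor-like polarizable continuum model of acetonitrile in place of the gas phase moves the barrier, counted from the separated molecules, by 0.2 kcal/mol: the two values count as about the same; at B3LYP-D3(BJ)/def2-SVP, in electronic energy, the SMD (solvation model based on density) continuum model of acetonitrile in place of the gas phase moves the barrier, counted from the separated molecules, by 0.1 kcal/mol: the two values count as about the same. Then take the second solvent, again with two models. At B3LYP-D3(BJ)/def2-SVP, in electronic energy, a conductor-like polarizable continuum model of toluene in place of the gas phase moves the barrier, counted from the separated molecules, by 0.1 kcal/mol: the two values count as about the same; at B3LYP-D3(BJ)/def2-SVP, in electronic energy, the SMD (solvation model based on density) continuum model of toluene in place of the gas phase moves the barrier, counted from the separated molecules, by 0.4 kcal/mol: the two values count as about the same.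

Where does the step lead? The path has a -30.0 kcal/mol reaction energy between the minima at the two ends of the path, in electronic energy at ωB97M-V/def2-TZVP//B3LYP-D3(BJ)/def2-SVP in the gas phase. It also has a -21.8 kcal/mol reaction energy between the minima at the two ends of the path, in electronic energy at B3LYP-D3(BJ)/def2-SVP in the gas phase. The step delivers a -37.7 kcal/mol reaction energy between the separate, relaxed molecules of the two sides, in electronic energy at ωB97M-V/def2-TZVP//B3LYP-D3(BJ)/def2-SVP in the gas phase. The blind forecast of -38.0 kcal/mol for the reaction energy in electronic energy between the separate, relaxed molecules of the two sides at ωB97M-V/def2-TZVP//B3LYP-D3(BJ)/def2-SVP in the gas phase was 0.3 kcal/mol too low, which counts as a hit.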